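`C[c:3]1[cH:2]o[c:8](N)[c:9]1C`

Which bonds have to be made and broken among C8, C2, C9 and C3? You start from the drawing: `C[c:3]1[cH:2]o[c:8](N)[c:9]1C>>C[C:3]1=[C:9](C)[C:8]2(N)O[CH:2]21`. The bonds that change in this step: a carbon-carbon bond forms, an aromatic carbon-carbon bond becomes a double bond, two aromatic carbon-carbon bonds become single bonds and two aromatic carbon-oxygen bonds become single bonds; the members of its class, steps that start from one molecule, drawn from a public data set and recomputed here, share this pattern. The class takes in which changing bonds share an atom and leaves out all else in a structure; in size the members go up to 10 non-hydrogen atoms.

What are you looking at on the left? A furan: a five-membered aromatic ring of one oxygen and the four carbons C2, C3, C9 and C8, in that sequence, with the oxygen bonded to both C2 and C8. C2 bears a hydrogen, C3 and C9 each bear a methyl group, and C8 bears an amino group. Which atoms meet? C8 and C2, the two carbons on either side of the oxygen: C8-C2 forms. C8-C9 drops to a single bond, C3-C2 drops to a single bond, and C9-C3 rises to a double bond. What is new on the right? Two rings that share the C8-C2 bond: a three-membered ring of C2, C8 and the oxygen, and a four-membered ring of C2, C3, C9 and C8 with its double bond between the two methyl-bearing carbons. C8 now bears the amino group, the oxygen, C9 and C2; C2 bears the hydrogen, the oxygen, C3 and C8.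

In this class one molecule passes through the saddle point; level, geometries and harmonic frequencies: B3LYP-D3(BJ)/def2-SVP, gas phase; both barriers count from the minimum at the reactant end of the path. Vibrations keep half a quantum each even at absolute zero: the zero-point energy; its change on the way to the saddle point goes into the barrier. This step's barrier: 87.6 kcal/mol in electronic energy, 84.9 kcal/mol with zero-point energy; the correction is -2.7 kcal/mol. In the 57 steps counted for this class the median correction is -2.8 kcal/mol, four in five from -3.2 kcal/mol to -2.1 kcal/mol; this step's correction lies inside that range. With only the electronic barrier of a further step in hand: take off 2.8 kcal/mol, keep 0.7 kcal/mol as margin; at least four of five counted steps lay inside. Checked on this step itself: 84.8 kcal/mol from the rule, 84.9 kcal/mol from the calculation, a distance of 0.1 kcal/mol, inside the margin.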